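Two bonds have to be made in `COC(=O)[C:7]#[N+:1][S-:9].C[C:5]#[C:2]C>>COC(=O)[c:7]1[n:1][s:9][c:2](C)[c:5]1C`: C7-C5 and S9-C2. No bond breaks outright: C7-N1 and C5-C2 remain links between the same atoms, each drawn as a triple bond on the left and as a ring bond on the right. The nitrile sulfide is a chain of three heavy atoms, C7, N1 and S9, with a methyl ester group on C7. N1 bears a formal positive charge and S9 a formal negative charge, and the nitrogen is the sole bonding neighbour of S9. The alkyne brings two atoms, C5 and C2, each with one methyl group. As drawn, these two carbons carry the same group, so the two ways of joining them to the ends of the chain give one and the same product. The ends of the chain, C7 and S9, take up the new bonds, C7 to C5 and S9 to C2. Three atoms from one reactant and two from the other then make up a ring of five atoms: reading round it, C7, N1, S9, C2, C5 and back to C7. C7 has two neighbours in the reactant, the ester carbon and N1, and three in the product, with C5 added. S9 goes from one neighbour to two, N1 and C2. C5 and C2 each go from two neighbours to three. The nitrogen-sulfur bond remains as a ring bond. The product is drawn as a neutral isothiazole with the ester group on C7 and methyl groups on C5 and C2, and the formal charges on N1 and S9 are gone. No hydrogen atom moves, and the product holds all the atoms of both reactants. How high is the barrier to joining these two molecules?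

Each number in a solvent rests on single points at the gas-phase geometries, in electronic energy at B3LYP-D3(BJ)/def2-SVP, and is set against the gas phase; the barrier is counted from the complex of the two partners; up to 0.5 kcal/mol counts as about the same. For this step the calculation gives a barrier of 18.1 kcal/mol in the gas phase. For acetonitrile, the conductor-like model raises the barrier by 0.2 kcal/mol; SMD raises it by 0.8 kcal/mol: the first counts as about the same as in the gas phase. For toluene, the conductor-like model raises the barrier by 0.1 kcal/mol; SMD raises it by 0.8 kcal/mol: the first counts as about the same as in the gas phase. In the conductor-like model the barrier comes out about the same in acetonitrile and in toluene: 0.1 kcal/mol apart. By charge is meant the IAO charge. The labelled atoms are C7, N1 and S9, the carbon, nitrogen and sulfur of the nitrile sulfide chain, and C5 and C2, the two alkyne carbons; at them C7-C5 and S9-C2 form, and C7-N1 and C5-C2 go down in bond order. At the transition state the labelled atoms bear about as much charge, signs aside, as at the reactant end of the path. Take 100 steps computed alike whose labelled atoms bear about as much charge, signs aside, at the transition state: acetonitrile in the conductor-like model lowers the barrier in 51 of them, leaves it about the same in 33 and raises it in 16; this step is among the 33 with about the same barrier; in SMD acetonitrile raises this step's barrier.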